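`C=[CH:4]/[CH:7]=[C:6](/N)[NH:3]C`

N3-C4 has to be made, and C7-C4 and N3-C6 have to be broken, in `C=[CH:4]/[CH:7]=[C:6](/N)[NH:3]C>>C=[CH:4][NH:3]C.N[C:6]#[CH:7]`. What changes in this step is this: a carbon-nitrogen bond forms, a carbon-carbon bond breaks, a carbon-nitrogen bond breaks and a carbon-carbon double bond becomes a triple bond; the class of this step holds steps that start from one molecule, taken from a public data set and computed anew, that share one pattern of such changes with it. For the class it counts which bonds change and which of them share an atom, nothing else in the molecule; no member has more than 10 non-hydrogen atoms.

What is the starting molecule? It is an open chain of four carbons, a diene. A terminal methylene carbon is double-bonded to C4, C4 is singly bonded to C7, and C7 is double-bonded to C6. C4 and C7 each bear one hydrogen. C6 bears no hydrogen and carries two nitrogens: an amino group and N3, which bears one hydrogen and a methyl group.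

Which atoms react? They are N3, C6, C7 and C4, in that order along the chain, with N3 and C4 three bonds apart in the reactant. At the saddle point these reacting atoms form a ring of four atoms.

What comes out? The one molecule splits into two. In one product, N3-C4 is the new bond: C4 now bears N3 where it bore C7, and N3 is an amine nitrogen on a vinyl group. In the other, C6-C7 is a triple bond, C6 bears the amino group alone, and C7 bears its one hydrogen at the end of the chain.

Gas phase, electronic energies, barriers from the minimum at the reactant end of the path; the geometries come from B3LYP-D3(BJ)/def2-SVP.

At M06-2X/def2-TZVP this step's barrier is 96.8 kcal/mol, at ωB97M-V/def2-TZVP 96.1 kcal/mol: a move by -0.7 kcal/mol. Eight of ten of the 56 steps of its class computed alike show a move between -2.4 kcal/mol and -0.4 kcal/mol, with a median of -1.4 kcal/mol: this step lies inside that span. The barrier at M06-2X/def2-TZVP with the class's median added came within 1.0 kcal/mol of the barrier at ωB97M-V/def2-TZVP in eight of ten or more of these steps: allow for as much on a next step of the class. This step's own barriers, 96.8 kcal/mol at M06-2X/def2-TZVP and 96.1 kcal/mol at ωB97M-V/def2-TZVP, differ by 0.7 kcal/mol; with the median added the sum reads 95.4 kcal/mol and misses by 0.7 kcal/mol: within the allowance. This step belongs to the 56 steps counted.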